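How far have these two molecules travelled when they reach the top of their barrier?

The step as drawn is `c1ccc([C:5]#[N+:7][S-:8])cc1.NC(=O)[CH:1]=[CH2:4]>>NC(=O)[C@H:1]1[S:8][N:7]=[C:5](c2ccccc2)[CH2:4]1`. As drawn, from left to right, this step is a 1,3-dipolar cycloaddition of a nitrile sulfide to an alkene. Partner A is `[S-:8][N+:7]#[C:5]c1ccccc1`, which bears C5, N7 and S8, and partner B is `[CH2:4]=[CH:1]C(N)=O`, which bears C1 and C4.

Start with the structures. C5 bears the phenyl ring, and N7 stands between C5 and S8. N7 carries the formal positive charge and S8 the formal negative one. On the other side, C1 bears the amide group and C4 is the methylene end. Two bonds form, C5-C4 and S8-C1. The product holds a five-membered ring. C4-C1 drops to a single bond, and C5-N7 is drawn triple on the left and double on the right.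

How long are the new bonds at the saddle point? The optimised structure has C5-C4 at 2.23 Å and S8-C1 at 2.81 Å at the transition state. For comparison, the ring closes with C5-C4 at 1.52 Å at the product end of the path and S8-C1 at 1.85 Å.

By bond order is meant the Wiberg bond order in the IAO basis, by charge the IAO charge, at B3LYP-D3(BJ)/def2-SVP. How far has each bond changed at the saddle point? The new bonds show a bond order of 0.28 for C5-C4 at the transition state and a bond order of 0.21 for S8-C1. In the calculation, the two forming bonds have made 25% of their change in bond order on average. The bonds of the two partners stand at a bond order of 2.12 for C5-N7 and a bond order of 1.64 for C4-C1. This is an early transition state, and the path has a single stage.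

Which partner gives electrons on the way up? Partner A has given up 0.06 e of charge at the transition state, and partner B has taken up 0.06 e of charge at the transition state. S8 carries a charge of -0.13 e on S8 at the reactant end of the path and a charge of 0.04 e on S8 at the transition state. As for the frontier orbitals, the gap from the HOMO of partner B to the LUMO of partner A at B3LYP-D3(BJ)/def2-SVP, 5.0 eV, is larger than the gap from the HOMO of partner A to the LUMO of partner B at B3LYP-D3(BJ)/def2-SVP, 4.7 eV.

Energies come in now: unless something else is named, an energy here is a free energy (low modes after Grimme, 1 M) at ωB97M-V/def2-TZVP on geometries from B3LYP-D3(BJ)/def2-SVP in the gas phase and a barrier is counted from the separated molecules. What does it cost, in electronic energy, to bend each partner into its shape at the saddle point? The electronic distortion energy of partner B at B3LYP-D3(BJ)/def2-SVP in the gas phase, 3.6 kcal/mol, is smaller than that of partner A, 12.8 kcal/mol. Against this cost stands an electronic interaction energy of -15.1 kcal/mol between the two distorted partners at the transition state at B3LYP-D3(BJ)/def2-SVP in the gas phase.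

How high is the top, then? The calculation gives an 18.2 kcal/mol barrier in free energy (low modes after Grimme, 1 M) above the separated molecules at ωB97M-V/def2-TZVP//B3LYP-D3(BJ)/def2-SVP in the gas phase.

And where does the step end? It closes with a reaction energy that comes to -37.1 kcal/mol in free energy (low modes after Grimme, 1 M) between the separate, relaxed molecules of the two sides at ωB97M-V/def2-TZVP//B3LYP-D3(BJ)/def2-SVP in the gas phase.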